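On the left of `[CH3:5][OH:4].C1COC(C[CH:7]=[O:9])O1>>[CH2:5]=[O:4].C1COC(C[CH2:7][OH:9])O1`, C5 carries the hydroxyl group, O4 with H4 on it, and H5 is one of the hydrogens on C5. That partner is a one-carbon alcohol. C7 is an aldehyde carbon, double-bonded to O9, and its neighbour is a methylene group. The methylene joins a five-membered ring of three carbons and two oxygens, at the ring carbon that sits between the two oxygens. No acid, base or metal appears in the drawing. Four bonds to hydrogen must change: H5-C7 and H4-O9 form, while H5-C5 and O4-H4 break. On the right, C5-O4 gains double-bond character and C7-O9 drops to a single bond, so the alcohol partner has become a carbonyl compound and the aldehyde an alcohol.

As drawn, from left to right, this step is an uncatalysed transfer of two hydrogens from an alcohol to a carbonyl group.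

The forecaster reasoned that moving H5 from carbon to carbon with no acid, base or metal to help would be costly. The forecaster expected a central transition state, since the step would trade one alcohol and one carbonyl group for another such pair. The forecaster thought that moving H4 from O4 to O9 would be the easier motion and that O4-H4 would change before H5-C5. It reasoned that the path would then run in two stages.

What follows is electronic energy at B3LYP-D3(BJ)/def2-SVP in the gas phase wherever nothing else is named, with each barrier counted from the complex of the two partners. Bond orders are Wiberg bond orders in the IAO basis and charges are IAO charges.

Along the path, the atoms to watch are H4 and H5. 25% into the stretch of the path in which the bonds change, the electronic energy at B3LYP-D3(BJ)/def2-SVP in the gas phase stands at 19.6 kcal/mol above the complex of the two partners; H5-C7 is 1.69 Å long (bond order 0.11), H4-O9 is 1.49 Å long (0.16), H5-C5 is 1.12 Å long (0.83), O4-H4 is 0.98 Å long (0.72).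

Where does the transition state lie? The transition state lies at 48% of the stretch of the path in which the bonds change. How do the four bonds to hydrogen stand there? 48% into the stretch of the path in which the bonds change, the electronic energy at B3LYP-D3(BJ)/def2-SVP in the gas phase stands at 32.6 kcal/mol above the complex of the two partners; H5-C7 is 1.34 Å long (bond order 0.46), H4-O9 is 1.18 Å long (0.45), H5-C5 is 1.33 Å long (0.47), O4-H4 is 1.21 Å long (0.42). The blind forecast that the transition state would be central holds: judged by how far the bond changes have come at the transition state, 50% on average (under 40% early, over 60% late), the transition state is central; the per cent of the stretch says where it lies on the way, which is another measure.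

The climb to the transition state comes out as a barrier of 37.1 kcal/mol in electronic energy above the complex of the two partners at ωB97M-V/def2-TZVP//B3LYP-D3(BJ)/def2-SVP in the gas phase. On the path itself, the climb is a barrier of 32.6 kcal/mol in electronic energy above the complex of the two partners at B3LYP-D3(BJ)/def2-SVP in the gas phase. The blind forecast of 40.0 kcal/mol for the barrier in electronic energy above the complex of the two partners at B3LYP-D3(BJ)/def2-SVP in the gas phase lies 7.4 kcal/mol over the calculated value.

Do the four bonds change together or one after the other? At the transition state, H5-C7, H4-O9, H5-C5 and O4-H4 are about equally far along. On the sequence of the two breaking bonds, the blind forecast that O4-H4 would change before H5-C5 along the path stays open: the calculation does not settle it. The forecast that the path would run in two stages does not hold: along the path the bonds change in one stage.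

Beyond the transition state, look at C7 and O9, the new homes of H5 and H4. 97% into the stretch of the path in which the bonds change, the electronic energy at B3LYP-D3(BJ)/def2-SVP in the gas phase stands at 15.0 kcal/mol above the complex of the two partners; H5-C7 is 1.11 Å long (bond order 0.88), H4-O9 is 0.98 Å long (0.78), H5-C5 is 1.91 Å long (0.06), O4-H4 is 1.69 Å long (0.09).

The point at 97% of that stretch is not the path's end: its energy stands 8.3 kcal/mol above the minimum at the product end of the path. The calculation gives a reaction energy of 6.7 kcal/mol in electronic energy between the minima at the two ends of the path at B3LYP-D3(BJ)/def2-SVP in the gas phase.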